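In `O=C(C(F)(F)F)[C:2]#[N+:6][S-:4].C[C:7](c1c(F)c(F)c(F)c(F)c1F)=[O:3]>>C[C@@:7]1(c2c(F)c(F)c(F)c(F)c2F)[S:4][N:6]=[C:2](C(=O)C(F)(F)F)[O:3]1`, two bonds have to be made, C2-O3 and S4-C7, and none has to be broken. The step drawn here, read from left to right, is a 1,3-dipolar cycloaddition of a nitrile sulfide to a carbonyl group. The nitrile sulfide `O=C([C:2]#[N+:6][S-:4])C(F)(F)F` reacts through its three-atom chain of C2, N6 and S4. C2 is joined to N6 by a triple bond, N6 carries a formal positive charge, and the terminal S4 carries a formal negative charge. The other substituent on C2 is a trifluoroacetyl group, a carbonyl group that bears a trifluoromethyl group. The ketone `C[C:7](=[O:3])c1c(F)c(F)c(F)c(F)c1F` reacts through its carbonyl group. Its carbonyl carbon C7 bears a methyl group and a pentafluorophenyl ring, and O3 is its carbonyl oxygen. The new C2-O3 bond joins the carbon end of the chain to the ketone oxygen, and the new S4-C7 bond joins the sulfur end to the carbonyl carbon. C2-N6 drops to a double bond, and O3-C7 drops to a single bond. The product `C[C@:7]1(c2c(F)c(F)c(F)c(F)c2F)[O:3][C:2](C(=O)C(F)(F)F)=[N:6][S:4]1` holds a new five-membered ring of C7, S4, N6, C2 and O3, and it carries no formal charges. C7 now bears the methyl group, the pentafluorophenyl ring, S4 and O3, and it is drawn as a stereocentre of one defined configuration. C2 now bears O3 and the trifluoroacetyl group, with its double bond to N6. Counted from the separated molecules: electronic energies, gas phase, geometries from B3LYP-D3(BJ)/def2-SVP throughout. The barrier of this step: 2.5 kcal/mol at B3LYP-D3(BJ)/def2-SVP; 7.0 kcal/mol at B3LYP-D3(BJ)/def2-TZVP; the move, +4.5 kcal/mol. In its class the 52 steps computed alike have a median move of +3.3 kcal/mol; eight of ten moves range from +2.4 kcal/mol to +4.2 kcal/mol: this step lies over the upper end of that span. The barrier at B3LYP-D3(BJ)/def2-TZVP of a next step computed alike is estimated by its barrier at B3LYP-D3(BJ)/def2-SVP with the class's median added, give or take 0.9 kcal/mol: it held in eight of ten or more of these steps. By themselves this step's two barriers differ by 4.5 kcal/mol; with the median added the sum reads 5.8 kcal/mol and misses by 1.2 kcal/mol: outside the allowance. This step belongs to the 52 steps counted.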